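`[CH:7]#[N+:6][CH2-:9].C[Si](C)(C)O[CH:5]=[CH2:8]>>C[Si](C)(C)O[C@H:5]1[CH2:9][N:6]=[CH:7][CH2:8]1`

`[CH:7]#[N+:6][CH2-:9].N#CC[CH:5]=[CH2:8]>>N#CC[C@@H:5]1[CH2:9][N:6]=[CH:7][CH2:8]1`

As drawn, from left to right, either reaction is a 1,3-dipolar cycloaddition of a nitrile ylide to an alkene.

One group is all that changes between these two structures, and it sits on C5. In the trimethylsiloxy member C5 carries an oxygen, and that oxygen carries a silicon with three methyl groups. In the cyanomethyl member C5 carries a methylene carbon, and that carbon carries a cyano group. Everything else in the drawings is the same. Both reactions start from the same small partner, the nitrile ylide, a chain of three atoms: C7 at one end bears one hydrogen and is triply bonded to the positively charged N6, and C9 at the other end is a methylene carbon with the formal negative charge. The second partner in each is a terminal alkene, with C5 and the methylene carbon C8 joined by the double bond. In both reactions two bonds form: C7-C8 and C9-C5. No bond breaks as drawn, and C8-C5 drops to a single bond. C5 receives a new bond, so the changed group stands directly on a reacting atom. Each product is a five-membered ring of four carbons and one nitrogen, with a carbon-nitrogen double bond in the ring. The group stays on its ring carbon, C5.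

The level and the medium stay the same throughout: B3LYP-D3(BJ)/def2-SVP, in the gas phase; a gap is called only where it is larger than 1.0 kcal/mol; each structure is optimised at B3LYP-D3(BJ)/def2-SVP, and the harmonic frequencies are computed on it at the same level; both members' barriers are counted from the separated molecules; for the free energies every molecule counts as an ideal gas at 1 atm and 298.15 K; two freely moving molecules have become one body at the saddle point, which trades translation and rotation for vibration, and the free energy counts this trade where the electronic energy does not.

In electronic energy one finds a barrier of 7.7 kcal/mol for the trimethylsiloxy member and of 3.2 kcal/mol for the cyanomethyl member; between the two lies a gap of 4.5 kcal/mol, the cyanomethyl member being the lower.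

The barriers in free energy are 21.1 kcal/mol for the trimethylsiloxy member and 16.2 kcal/mol for the cyanomethyl member; between the two lies a gap of 4.9 kcal/mol, the cyanomethyl member being the lower.

With the change of the kind of energy the trimethylsiloxy member's barrier moves by +13.4 kcal/mol and the cyanomethyl member's by +13.0 kcal/mol; the cyanomethyl member's barrier less the trimethylsiloxy member's makes a gap of -4.5 kcal/mol before the change and of -4.9 kcal/mol after, a move of 0.4 kcal/mol.

For the 84 pairs counted in this class, which 96 reactions make up, 13.1 kcal/mol is the median size of a barrier's move and 0.3 kcal/mol that of a gap's; eight of ten gaps move by 0.7 kcal/mol or less; taken over the 57 pairs whose gap is called in electronic energy: the same order in free energy in 55, the other order in none, too close to call in 2; this pair is one of those counted.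

For a further pair of this class, carry the gap over from electronic energy to free energy unchanged and allow 0.7 kcal/mol, which covers eight cases of ten; the barriers themselves move at least twice as far: 13.1 kcal/mol in the median against 0.3 kcal/mol; how true the harmonic treatment is lies outside these numbers.

This pair's own move of the gap, 0.4 kcal/mol, lies within the 0.7 kcal/mol that covers eight cases of ten; the order of the two holds, with the cyanomethyl member the lower in electronic energy as in free energy.

How often such an estimate holds was counted on some computed cases of the class; for further cases it may hold less often.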